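Start from the drawing of `Fc1cccc([C@H:2]([CH:8]=[CH2:7])[O:4][C:6]#[N:1])c1`. C2 carries three things: the fluorophenyl ring (fluorine meta to the point of attachment), the vinyl group C8 and C7, and the cyanate oxygen O4, which leads on through C6 to the terminal nitrogen N1. Count from N1 through C6, O4, C2 and C8 to C7 and the reacting atoms form a ring of six. O4-C2 breaks and N1-C7 forms. C2-C8 and O4-C6 rise to double bonds, C8-C7 drops to a single bond, and C6-N1 drops from a triple to a double bond. The product `Fc1cccc(/[CH:2]=[CH:8]\[CH2:7][N:1]=[C:6]=[O:4])c1` is an isocyanate bound through nitrogen to C7, with the new alkene next to the ring.

The forecaster reasoned that a carbon-oxygen bond at a carbon both benzylic and allylic should be weak and ready to cleave. It reasoned that nitrogen should be a good terminus for the new bond, and that the meta fluorine should not matter. For the reaction energy, the forecaster argued that the isocyanate should be much more stable than the cyanate. It also expected the alkene's conjugation with the ring to offset the cis penalty, and it judged the swap of the two single bonds to be roughly neutral.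

Convention for these notes: what follows is electronic energy at ωB97M-V/def2-TZVP on geometries from B3LYP-D3(BJ)/def2-SVP in the gas phase wherever nothing else is named, with each barrier counted from the reactant at its lowest located minimum. For this saddle point I have a barrier in electronic energy above the reactant at its lowest located minimum at ωB97M-V/def2-TZVP//B3LYP-D3(BJ)/def2-SVP in the gas phase that comes to 18.4 kcal/mol. The blind forecast of 22.0 kcal/mol for the barrier in electronic energy above the reactant at its lowest located minimum at ωB97M-V/def2-TZVP//B3LYP-D3(BJ)/def2-SVP in the gas phase came out 3.6 kcal/mol too high. On the energy of the whole step, the blind forecast of -21.0 kcal/mol for the reaction energy in electronic energy between the separate, relaxed molecules of the two sides at ωB97M-V/def2-TZVP//B3LYP-D3(BJ)/def2-SVP in the gas phase came out 6.4 kcal/mol too high.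

Now the kinds of energy. Adding vibrations at absolute zero leaves a barrier in electronic energy with zero-point energy above the reactant at its lowest located minimum at ωB97M-V/def2-TZVP//B3LYP-D3(BJ)/def2-SVP in the gas phase that comes to 17.7 kcal/mol. The enthalpy of activation is the enthalpy of the saddle point minus that of the reactant, thermal corrections included. Here it is a barrier in enthalpy above the reactant at its lowest located minimum at ωB97M-V/def2-TZVP//B3LYP-D3(BJ)/def2-SVP in the gas phase that comes to 17.2 kcal/mol. The plain harmonic treatment yields a barrier in free energy (harmonic, 1 atm) above the reactant at its lowest located minimum at ωB97M-V/def2-TZVP//B3LYP-D3(BJ)/def2-SVP in the gas phase that comes to 19.2 kcal/mol. The version I will quote is a barrier in free energy (low modes after Grimme, 1 M) above the reactant at its lowest located minimum at ωB97M-V/def2-TZVP//B3LYP-D3(BJ)/def2-SVP in the gas phase that comes to 18.5 kcal/mol.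

Next, other levels: keeping the structures of the saddle point and of the minima on both sides as B3LYP-D3(BJ)/def2-SVP gave them, the barrier in electronic energy above the reactant at its lowest located minimum in the gas phase is 12.3 kcal/mol at B3LYP-D3(BJ)/def2-SVP, 13.3 kcal/mol at B3LYP/6-31G(d), 14.3 kcal/mol at PBE0-D3(BJ)/def2-TZVP, 17.7 kcal/mol at ωB97X-D/def2-TZVP and 18.4 kcal/mol at ωB97M-V/def2-TZVP. Against the geometry's own level, going from B3LYP-D3(BJ)/def2-SVP to ωB97X-D/def2-TZVP//B3LYP-D3(BJ)/def2-SVP, in electronic energy in the gas phase, raises the barrier, counted from the reactant at its lowest located minimum, by 5.5 kcal/mol.

Solvent comes at the end of the list: going from the gas phase to the SMD (solvation model based on density) continuum model of toluene at B3LYP-D3(BJ)/def2-SVP, in electronic energy, lowers the barrier, counted from the reactant at its lowest located minimum, by 1.5 kcal/mol. For the polar medium, going from the gas phase to the SMD (solvation model based on density) continuum model of acetonitrile at B3LYP-D3(BJ)/def2-SVP, in electronic energy, lowers the barrier, counted from the reactant at its lowest located minimum, by 2.4 kcal/mol.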